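Begin with what the forecaster could see: the structures, the bonds that change, the level and the medium. What could it not see? Any number of the calculation. Here is the reaction, with the reacting atoms labelled: `n1c(N)c2ncn(c2nc1)[C@@H]1O[C@H](C(NC[C@@H](CO[c:4]2ccc[c:2]([cH:5]2)C)O)=O)[C@H]([C@H]1O)O.[CH3:9]>>c12n(cnc1c(ncn2)N)[C@@H]1O[C@@H]([C@H]([C@H]1O)O)C(=O)NC[C@@H](CO[C:4]1[C@H:5]([C:2](C)=CC=C1)[CH3:9])O`. On the left you have the methyl radical, whose carbon is C9, and the substrate, whose six-membered ring carries a methyl group on C2 and an oxygen on C4. Between those two ring carbons sits C5. On the right, C5-C9 forms, and the ring bonds C4-C5 and C2-C5 each drop to a single bond. The step is an addition of a small carbon radical to a carbon of a six-membered aromatic ring.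

How high should the barrier be? The forecaster reasoned that giving up the stabilization of the aromatic ring should leave a real electronic barrier. It expected the unpaired spin to sit mainly on C2, C4 and the carbon para to C5. The ring methyl group and the ether oxygen should then lower that barrier slightly. The forecaster judged that the methyl radical would gain little polar help from the ring. It reasoned that the free energy should be dominated by the entropy penalty for combining two separate species. It concluded that the free-energy barrier should be that penalty plus the electronic barrier. And the forming bond? The forecaster reasoned that an exothermic step should have an early transition state, so the forming bond should be long.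

Now you can turn to the calculation. Both geometries and energies were computed with OrbMol v2, a neural network potential. Gas-phase free energy (low modes treated after Grimme, at 298 K and 1 atm) is meant, counted from the separate molecules.

What do the two sides give? For the substrate and the methyl radical, the computation returns a reaction energy of -5.8 kcal/mol, between the separate, relaxed molecules of both sides. And how high is the climb? The same two molecules face a 17.6 kcal/mol barrier; the blind forecast of 18.0 kcal/mol for the barrier was 0.4 kcal/mol too high. A single initial conformer stands behind the barrier.

Next, look at the ring, and set the three pictures side by side. You see a C4-C5 distance of 1.39 Å at the path's reactant end, a C4-C5 distance of 1.41 Å in the transition structure and a C4-C5 distance of 1.50 Å at the end of the path. On the other side of C5 you see a C2-C5 distance of 1.38 Å at the path's reactant end, a C2-C5 distance of 1.41 Å at the transition state and a C2-C5 distance of 1.51 Å at the product end of the path.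

And the new bond? The calculation puts it at a C5-C9 distance of 1.55 Å in the path's last minimum. Then comes a C5-C9 distance of 2.19 Å at the transition state; the forecast of 2.29 Å for C5-C9 came out 0.10 Å too long. The potential was trained to match ωB97M-V in def2-TZVPD. To match DFT on steps of this kind, the energy of the separated reactants was raised by four tenths of a kcal/mol.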